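Question: for the exchange `[H]/N=[C:4](\C)[NH2:7].C[O:3][C:8](C)=[CH2:9]>>[H]/N=[C:4](\C)[O:3]C.C[C:8]#[CH:9].[NH3:7]`, how high is the barrier, how long are C9-H9 and C8-O3 at the saddle point, and where between reactants and products does the saddle point stand?

The forecaster thought at once of a ring of six reacting atoms. The drawn structures show what has to change. The reactants are `[H]/N=[C:4](\C)[NH2:7]` and `[CH2:9]=[C:8](C)[O:3]C`, and the products are `[H]/N=[C:4](\C)[O:3]C`, `[CH:9]#[C:8]C` and `[NH3:7]`. H9-N7 forms and O3-C4 forms. C9-H9 breaks, C8-O3 breaks and C4-N7 breaks. The double bond between C8 and C9 in the reactant is drawn as a triple bond in the product.

The forecaster argued for a high barrier on several grounds. It reasoned that the ether oxygen would be a poor nucleophile and that the amidine carbon would be a weak electrophile. It thought that the vinylic hydrogen would be hard to remove as a proton. The forecaster reasoned that many bonds would have to change at once with no catalyst and no solvent to take up charge. The forecaster judged the step to be uphill and inferred that the transition state should look like the products. The carbon-oxygen bond of the enol ether was expected to be largely broken there, and the forecaster pictured some cationic character on its carbon, which it thought the methyl group would support. For the hydrogen transfer the forecaster expected a position near the middle or slightly beyond. It reasoned that the departing nitrogen would grow more basic as it detaches, so the carbon-hydrogen bond should be stretched clearly beyond its normal length.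

The saddle point and the energies are the RGD1 data set's: electronic energies at B3LYP-D3/TZVP in the gas phase, each side as the set optimised it, each molecule on its own. The set assigned the saddle point to this reaction with a trained classifier and reports no path followed from it at a DFT level. Bond orders (Wiberg, IAO basis) and IAO charges are ours, at B3LYP-D3(BJ)/def2-SVP on the set's geometries.

At the hydrogen that changes hands, the optimised structure has C9-H9 at 1.71 Å at the transition state and H9-N7 at 1.10 Å. On that carbon-hydrogen distance, the forecast of 1.35 Å for C9-H9 came out 0.36 Å too short. The bond orders at this hydrogen are a bond order of 0.19 for C9-H9 and a bond order of 0.68 for H9-N7.

Next comes the oxygen, which sits between two carbons. The calculation finds C8-O3 at 2.13 Å and O3-C4 at 2.16 Å. The forecast of 2.10 Å for C8-O3 came out 0.03 Å too short, which counts as a hit. About O3 and its two partners: C8-O3 is further along than O3-C4 at the transition state. The bond from the amidine carbon to the amino nitrogen shows C4-N7 at 1.50 Å at the transition state, and the bond order of C4-N7 at the transition state, 0.88, is larger than that of C8-O3, 0.27. Between the two carbons of the enol ether there is a bond order of 2.47 for C8-C9 at the transition state.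

How far has each bond come? In shares of the change, C9-H9 has made 80% of its change in bond order, C8-O3 has made 73% of its change in bond order, and H9-N7 has made 72% of its change in bond order. For the two bonds at C4, O3-C4 has made 18% of its change in bond order, and C4-N7 has made 24% of its change in bond order. Over the five bonds, the several forming and breaking bonds have made 54% of their change in bond order on average. As to the place of the saddle point between the two sides, the blind forecast that the transition state would be late does not hold: this is a central transition state.

The energies remain. The products stand at a reaction energy of 30.0 kcal/mol. The way back has a 50.4 kcal/mol reverse barrier above the separate products. In the forward direction the computed result is an 80.4 kcal/mol barrier above the separate reactants. Against this value, the blind forecast of 70.0 kcal/mol for the barrier came out 10.4 kcal/mol too low.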